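`O=c1o[c:3](-c2ccccc2)[cH:5][cH:1][cH:4]1.[CH:8]#[CH:2]>>O=C1O[C@@:3]2(c3ccccc3)[CH:5]=[CH:1][C@@H:4]1[CH:8]=[CH:2]2`

`O=c1o[c:3](-c2ccccc2)[cH:5][cH:1][cH:4]1.CS[C:8]#[CH:2]>>CS[C:8]1=[CH:2][C@@:3]2(c3ccccc3)OC(=O)[C@@H:4]1[CH:1]=[CH:5]2`

Each of the two reactions drawn here, read from left to right, is a Diels-Alder reaction of a 2-pyrone with an alkyne.

One thing differs between the two structures: C8 of the alkyne carries a hydrogen in the hydrogen member and a methylthio group, bonded through sulfur, in the methylthio member. C2, the other alkyne carbon, carries a hydrogen in both. The pyrone is the same molecule in both reactions: a six-membered ring of five carbons and one oxygen, with a carbonyl group in the ring. The ring oxygen is bonded to the carbonyl carbon and to C3, which bears a phenyl group. From C3 the ring runs through C5 and C1 to C4, which bears a hydrogen and is bonded to the carbonyl carbon.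

Two bonds form, C4-C8 and C3-C2, and no bond breaks as drawn. Within the pyrone, C1-C5 rises to a double bond, while C4-C1 and C5-C3 drop to single bonds. C8-C2 goes from a triple bond to a double bond. The methylthio group sits directly on C8, an atom that gains a bond.

Each product is a bicyclic lactone with C3 and C4 as bridgeheads, joined by three bridges of two atoms each: the ring oxygen with the carbonyl carbon, C5 with C1, and C2 with C8. The last two bridges are double bonds. The phenyl group stays on C3. In the methylthio member's product, the methylthio group stays on C8, an alkene carbon bonded to C4.

Which barrier is the lower is said only for gaps over 1.0 kcal/mol; the energies at both levels rest on the geometries optimised at B3LYP-D3(BJ)/def2-SVP; the kind of energy and the medium stay the same throughout: electronic energy, in the gas phase; the two barriers have one kind of zero: the separated molecules.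

At M06-2X/def2-TZVP the barrier is 23.1 kcal/mol for the hydrogen member and 24.4 kcal/mol for the methylthio member; the gap is 1.3 kcal/mol, and the lower barrier is the hydrogen member's.

For the hydrogen member the barrier at ωB97M-V/def2-TZVP is 22.8 kcal/mol, for the methylthio member it is 23.5 kcal/mol: the two lie 0.7 kcal/mol apart, too close to call.

Set against M06-2X/def2-TZVP, ωB97M-V/def2-TZVP moves the hydrogen member's barrier by -0.3 kcal/mol and the methylthio member's by -0.9 kcal/mol; the gap, the methylthio member's barrier less the hydrogen member's, goes from +1.3 kcal/mol to +0.7 kcal/mol: a move of 0.6 kcal/mol.

For the 533 pairs counted in this class, which 315 reactions make up, the median size of a barrier's move is 0.5 kcal/mol, that of a gap's move 0.3 kcal/mol; 0.6 kcal/mol or less holds for eight of ten gaps; counted over the 319 pairs whose gap is called at M06-2X/def2-TZVP: the same order at ωB97M-V/def2-TZVP in 273, the other order in none, too close to call in 46; this pair is among those counted.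

Should a further pair of this class come up, the gap at ωB97M-V/def2-TZVP is estimated as the gap at M06-2X/def2-TZVP, plus or minus 0.6 kcal/mol in eight cases of ten; a barrier by itself moves by 0.5 kcal/mol in the median, more than a gap (0.3 kcal/mol) but less than twice as far; the 0.6 kcal/mol comes from the spread of the gaps' moves and holds nothing of the error of either level.

Worked on this pair: a move of 0.6 kcal/mol, within the 0.6 kcal/mol that eight of ten keep; the hydrogen member has the lower barrier at M06-2X/def2-TZVP; at ωB97M-V/def2-TZVP the two are too close to call.

How often such an estimate holds was counted on some computed cases of the class; for further cases it may hold less often.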